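I start with the drawing: `C=CC[N+:8](=[CH2:1])[O-:9].CC(=O)N[C:2](C)=[CH2:6]>>C=CC[N:8]1[CH2:1][CH2:6][C@:2](C)(NC(C)=O)[O:9]1`. C1 is a bare methylene end, double-bonded to N8. N8 carries the allyl group and O9, and it bears the positive formal charge. O9 bears the negative one. On the other partner, C2 carries a methyl group and the acetamido nitrogen. C6 is a bare methylene end. C1-C6 and O9-C2 are the new bonds, so a five-membered ring closes. C1-N8 drops to a single bond. C6-C2 drops to a single bond too. The step drawn here, read from left to right, is a 1,3-dipolar cycloaddition of a nitrone to an alkene.

What would someone expect from these structures alone? The forecaster reasoned that the amide nitrogen would donate into the double bond. It expected this donation to bring the barrier below that of a simple terminal alkene. It also reasoned that the new quaternary centre at C2 would add some cost back. Some loss of amide conjugation should add to that cost. For the reaction energy, the forecaster reasoned that trading two pi bonds for two sigma bonds would release a great deal of energy. It expected the quaternary centre and the weak nitrogen-oxygen bond kept in the ring to hold the release back.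

Now I need the height of the climb. I fix the convention: the level is ωB97M-V/def2-TZVP//B3LYP-D3(BJ)/def2-SVP in the gas phase, the energies are given in electronic energy and a barrier is counted from the complex of the two partners, unless something else is named. The calculation gives a barrier that comes to 20.0 kcal/mol above the complex of the two partners, in electronic energy at ωB97M-V/def2-TZVP//B3LYP-D3(BJ)/def2-SVP in the gas phase. The blind forecast of 13.0 kcal/mol for the barrier in electronic energy above the complex of the two partners at ωB97M-V/def2-TZVP//B3LYP-D3(BJ)/def2-SVP in the gas phase turned out 7.0 kcal/mol too low.

That number is bare electronic energy. I go through the other kinds one at a time. Zero-point energy is the vibrational energy that a molecule keeps even in its lowest state. With that term in, I arrive at a barrier that comes to 20.3 kcal/mol above the complex of the two partners, in electronic energy with zero-point energy at ωB97M-V/def2-TZVP//B3LYP-D3(BJ)/def2-SVP in the gas phase. Enthalpy is my next stop, and there I land on a barrier that comes to 19.2 kcal/mol above the complex of the two partners, in enthalpy at ωB97M-V/def2-TZVP//B3LYP-D3(BJ)/def2-SVP in the gas phase. Free energy comes after that, and I reach a barrier that comes to 22.9 kcal/mol above the complex of the two partners, in free energy (harmonic, 1 atm) at ωB97M-V/def2-TZVP//B3LYP-D3(BJ)/def2-SVP in the gas phase. Then I swap the treatment of the low modes and reach a barrier that comes to 21.8 kcal/mol above the complex of the two partners, in free energy (low modes after Grimme, 1 atm) at ωB97M-V/def2-TZVP//B3LYP-D3(BJ)/def2-SVP in the gas phase.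

The standard state is the last switch of this kind. The harmonic treatment now stands at a barrier that comes to 22.9 kcal/mol above the complex of the two partners, in free energy (harmonic, 1 M) at ωB97M-V/def2-TZVP//B3LYP-D3(BJ)/def2-SVP in the gas phase. The treatment of the low modes stands at a barrier that comes to 21.8 kcal/mol above the complex of the two partners, in free energy (low modes after Grimme, 1 M) at ωB97M-V/def2-TZVP//B3LYP-D3(BJ)/def2-SVP in the gas phase.

Next I keep the structures fixed and change only the method. One set of structures, the saddle point and the minima on both sides as optimised at B3LYP-D3(BJ)/def2-SVP, gives a barrier in electronic energy above the complex of the two partners in the gas phase of 15.7 kcal/mol at B3LYP-D3(BJ)/def2-SVP, 17.5 kcal/mol at B3LYP/6-31G(d), 19.9 kcal/mol at M06-2X/6-311+G(d,p), 14.1 kcal/mol at PBE0-D3(BJ)/def2-SVP and 20.0 kcal/mol at ωB97M-V/def2-TZVP. I now measure each method against the one that made the geometries. With B3LYP-D3(BJ)/def2-SVP as the reference, B3LYP/6-31G(d)//B3LYP-D3(BJ)/def2-SVP gives a barrier, counted from the complex of the two partners, that is 1.8 kcal/mol higher, in electronic energy in the gas phase. I take the second comparison. With B3LYP-D3(BJ)/def2-SVP as the reference, M06-2X/6-311+G(d,p)//B3LYP-D3(BJ)/def2-SVP gives a barrier, counted from the complex of the two partners, that is 4.2 kcal/mol higher, in electronic energy in the gas phase. One comparison remains. With B3LYP-D3(BJ)/def2-SVP as the reference, PBE0-D3(BJ)/def2-SVP//B3LYP-D3(BJ)/def2-SVP gives a barrier, counted from the complex of the two partners, that is 1.6 kcal/mol lower, in electronic energy in the gas phase.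

Where does the step lead? The path ends with a reaction energy that comes to -20.1 kcal/mol between the minima at the two ends of the path, in electronic energy at B3LYP-D3(BJ)/def2-SVP in the gas phase. It also has a reaction energy that comes to -26.7 kcal/mol between the minima at the two ends of the path, in electronic energy at ωB97M-V/def2-TZVP//B3LYP-D3(BJ)/def2-SVP in the gas phase. The blind forecast of -25.0 kcal/mol for the reaction energy in electronic energy between the minima at the two ends of the path at ωB97M-V/def2-TZVP//B3LYP-D3(BJ)/def2-SVP in the gas phase turned out 1.7 kcal/mol too high, which counts as a hit.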